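The ring of atoms in which the bonds change can be read from the reaction as drawn: `C1CCC(S[C:3]([O:1][CH2:8][CH:6]=[CH2:7])=[S:5])C1>>C1CCC(S[C:3](=[O:1])[S:5][CH2:7][CH:6]=[CH2:8])C1`. The step drawn here, read from left to right, is a [3,3] rearrangement of an O-allylic thiono compound to the S-allylic thiolo compound, drawn as one step. Its six atoms are O1, C3, S5, C7, C6 and C8. The reactant, on the left, is a dithiocarbonate with one molecule on its side of the arrow: C3 is a thiocarbonyl carbon, S5 is its thione sulfur, and O1 carries an allyl group through C8, with C6 as the central carbon of that group and C7 as its terminal methylene. The product, on the right, is an isomer of the reactant: C3 is now a carbonyl carbon with O1 as its carbonyl oxygen, and S5 carries the allyl group through C7, with C8 as the terminal methylene. S5-C7 is the new bond on the product side, and O1-C8 is lost. C3-O1 rises to a double bond and S5-C3 drops to a single bond. In the allyl group, C8-C6 rises to a double bond and C6-C7 drops to a single bond. The remaining substituent at C3 is a sulfur bearing a cyclopentyl ring, and the allyl carbons carry hydrogen alone: two on C7, two on C8 and one on C6. In this class one molecule becomes another; for both reaction energies the reactant side's energy is taken off the product side's: a difference between the reactant and the product, each at its lowest located minimum; the geometries, the harmonic frequencies and the energies all come from one level, B3LYP-D3(BJ)/def2-SVP in the gas phase. A correction of -0.9 kcal/mol leads from this step's reaction energy of -13.0 kcal/mol in electronic energy to -13.9 kcal/mol with zero-point energy. Every vibration keeps some energy even at absolute zero, its zero-point energy; no molecule is gained or lost here, so the correction reflects stiffer or softer vibrations, not more or fewer of them. Leaving the class aside and counting all 14,077 computed steps in which one molecule becomes another, none larger than 26 non-hydrogen atoms, the corrections centre on a median of 0.0 kcal/mol, with four in five between -0.9 kcal/mol and +1.8 kcal/mol; where no class is known, nothing is added to the electronic reaction energy; keep a margin of 1.8 kcal/mol. Counting this class alone, 344 steps give a median correction of -0.8 kcal/mol, four in five between -1.0 kcal/mol and -0.7 kcal/mol; this step lies inside that range. With the class known, take 0.8 kcal/mol off a further step's electronic reaction energy to get the one with zero-point energy, with a margin of 0.2 kcal/mol (how far that range reaches from its median); the margins told here describe the correction's spread, not the reaction energy's accuracy. On this step the coarser rule adds nothing: -13.0 kcal/mol against -13.9 kcal/mol computed, 0.9 kcal/mol apart, inside the coarser rule's margin of 1.8 kcal/mol. The class's rule on this step: -13.0 kcal/mol less 0.8 kcal/mol gives -13.8 kcal/mol, 0.1 kcal/mol from the computed -13.9 kcal/mol, inside the class's margin of 0.2 kcal/mol; of the two the class's rule lands nearer.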